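In `CCC[C:4]1=[CH:7][C@H:1]2CC[C@@H:8]1[C:3]2=[O:6]>>CCC[C:4]1=[CH:8]CC[CH:1]=[CH:7]1.[C-:3]#[O+:6]` the bonds to be made and broken carry these labels. C1-C3 and C8-C3 break, and these are the two single bonds that tie the carbonyl carbon C3 into its bridge. C1-C7 rises to a double bond. C4-C8 rises to a double bond. C7-C4 drops to a single bond. C3-O6 is a double bond in the ketone and is drawn as a triple bond in carbon monoxide.

Now look at the starting material as a synthetic chemist draws it. It is a bicyclic ketone with C1 and C8 as the bridgeheads and three bridges running between them. One bridge is the lone carbonyl carbon C3, one is the alkene pair C7 and C4, and one is a pair of methylene groups. The propyl group stands on C4, the alkene carbon next to bridgehead C8.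

The six-membered ring through C1, C7, C4, C8 and the two methylene groups is already there in the reactant, and it stays in the product. Take C3 away with its oxygen and that ring is what remains, with C1 and C8 each missing a partner. The double bond of the ring moves to make up for this. In the product the ring is a cyclohexadiene with its double bonds at C1-C7 and C4-C8, joined through the single bond C7-C4. The propyl group now sits on an inner carbon of that diene, and the two methylene groups are untouched. The count is even: two single bonds are lost, and the drawn structures gain one carbon-carbon double bond and one extra bond between C3 and O6.

How high is the barrier to this loss of carbon monoxide?

No structure was relaxed in a solvent: each number there rests on single points at the gas-phase geometries and is set against the gas phase; energies are electronic, at B3LYP-D3(BJ)/def2-SVP, the barrier counted from the minimum at the reactant end of the path; 0.5 kcal/mol or less counts as about the same.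

The calculation gives this step a barrier of 33.6 kcal/mol in the gas phase.

The conductor-like model raises the barrier by 2.0 kcal/mol in acetonitrile and raises it by 1.1 kcal/mol in toluene.

SMD raises the barrier by 3.0 kcal/mol in acetonitrile and raises it by 2.2 kcal/mol in toluene.

For toluene SMD leaves the barrier 1.1 kcal/mol above the conductor-like model's, the larger of the two gaps between the models.

The charges are IAO charges.

The labelled atoms are the bridgeheads C1 and C8, the alkene carbons C4 and C7, the carbonyl carbon C3 and its oxygen O6, and at them C1-C3 and C8-C3 break, C1-C7 and C4-C8 rise to double bonds, C7-C4 drops to a single bond, and C3-O6 is drawn as a triple bond in carbon monoxide.

Signs aside, the labelled atoms bear 0.43 e less charge at the transition state than at the reactant end of the path.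

Take 100 steps computed alike whose labelled atoms bear over 0.10 e less charge, signs aside, at the transition state: acetonitrile in the conductor-like model lowers the barrier in 31 of them, leaves it about the same in 36 and raises it in 33; this step is among the 33 with the higher barrier; in SMD acetonitrile raises this step's barrier.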